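A: Start with what sits where in `COC(=O)[C@@H]1[C@@H](OC)[C@H:3]2[CH:8]=[CH:4][C@@H:2]1[C:6](=O)[O:1]2>>O=[C:6]=[O:1].COC(=O)[C@@H]1[C@@H](OC)[CH:3]=[CH:8][CH:4]=[CH:2]1`. A bridge joins C2 through its carbonyl carbon C6 and C3 through its oxygen O1. C2 is also bonded to C4, and C3 to C8, with a double bond between C4 and C8. The ester group sits on the ring carbon next to C2, and the methoxy group on the ring carbon next to C3.

B: So both groups stand one carbon away from the breaking bonds?

A: Yes. C2-C6 and C3-O1 break, and C6 leaves with O1 as carbon dioxide. C2-C4, C8-C3 and C6-O1 rise to double bonds, and C4-C8 drops to a single bond. The step drawn here, read from left to right, is a retro-Diels-Alder loss of carbon dioxide from the bicyclic adduct of a 2-pyrone and an alkene.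

B: What would one expect from the structures alone?

A: The forecaster pictured both bonds breaking at a single transition state. It expected a small net effect on the barrier from the two groups. It reasoned that two strong sigma bonds would be lost, and that carbon dioxide and a conjugated diene would repay them. The forecaster concluded that the step should run downhill in electronic energy.

B: How high is the climb?

A: First the convention: unless something else is named, an energy here is an electronic energy at ωB97M-V/def2-TZVP on geometries from B3LYP-D3(BJ)/def2-SVP in the gas phase, and a barrier is counted from the reactant at its lowest located minimum. The calculation gives a barrier of 39.4 kcal/mol in electronic energy above the reactant at its lowest located minimum at ωB97M-V/def2-TZVP//B3LYP-D3(BJ)/def2-SVP in the gas phase. The blind forecast of 33.0 kcal/mol for the barrier in electronic energy above the reactant at its lowest located minimum at ωB97M-V/def2-TZVP//B3LYP-D3(BJ)/def2-SVP in the gas phase was 6.4 kcal/mol too low.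

B: And with zero-point energy?

A: That kind of energy comes to a barrier of 36.8 kcal/mol in electronic energy with zero-point energy above the reactant at its lowest located minimum at ωB97M-V/def2-TZVP//B3LYP-D3(BJ)/def2-SVP in the gas phase. Enthalpy stands at a barrier of 37.3 kcal/mol in enthalpy above the reactant at its lowest located minimum at ωB97M-V/def2-TZVP//B3LYP-D3(BJ)/def2-SVP in the gas phase.

B: What is the free energy of activation, strictly?

A: It is the height of the saddle point that enters the rate of the step. The harmonic treatment gives a barrier of 36.3 kcal/mol in free energy (harmonic, 1 atm) above the reactant at its lowest located minimum at ωB97M-V/def2-TZVP//B3LYP-D3(BJ)/def2-SVP in the gas phase. Grimme's treatment of low modes gives a barrier of 36.5 kcal/mol in free energy (low modes after Grimme, 1 atm) above the reactant at its lowest located minimum at ωB97M-V/def2-TZVP//B3LYP-D3(BJ)/def2-SVP in the gas phase.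

B: Then the standard state.

A: The harmonic entry becomes a barrier of 36.3 kcal/mol in free energy (harmonic, 1 M) above the reactant at its lowest located minimum at ωB97M-V/def2-TZVP//B3LYP-D3(BJ)/def2-SVP in the gas phase. Its Grimme counterpart is a barrier of 36.5 kcal/mol in free energy (low modes after Grimme, 1 M) above the reactant at its lowest located minimum at ωB97M-V/def2-TZVP//B3LYP-D3(BJ)/def2-SVP in the gas phase.

B: From where else can the count start?

A: From the path itself: the calculation also has a barrier of 38.9 kcal/mol in electronic energy above the minimum at the reactant end of the path at ωB97M-V/def2-TZVP//B3LYP-D3(BJ)/def2-SVP in the gas phase.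

B: Where does the step lead?

A: The calculation finds a reaction energy of -6.5 kcal/mol in electronic energy between the minima at the two ends of the path at ωB97M-V/def2-TZVP//B3LYP-D3(BJ)/def2-SVP in the gas phase. It also has a reaction energy of -9.5 kcal/mol in electronic energy between the minima at the two ends of the path at B3LYP-D3(BJ)/def2-SVP in the gas phase. The last count is a reaction energy of -1.4 kcal/mol in electronic energy between the separate, relaxed molecules of the two sides at ωB97M-V/def2-TZVP//B3LYP-D3(BJ)/def2-SVP in the gas phase. The blind forecast of -12.0 kcal/mol for the reaction energy in electronic energy between the separate, relaxed molecules of the two sides at ωB97M-V/def2-TZVP//B3LYP-D3(BJ)/def2-SVP in the gas phase was 10.6 kcal/mol too low.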